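`COC(=O)[N-:9][N+:3](C)=[CH2:6].FC(F)(F)[C:2]#[CH:1]>>COC(=O)[N:9]1[N:3](C)[CH2:6][C:2](C(F)(F)F)=[CH:1]1`

`COC(=O)[N-:9][N+:3](C)=[CH2:6].OC[C:2]#[CH:1]>>COC(=O)[N:9]1[N:3](C)[CH2:6][C:2](CO)=[CH:1]1`

One class holds both reactions shown: taken from left to right as drawn, either one is a 1,3-dipolar cycloaddition of an azomethine imine to an alkyne.

The trifluoromethyl member and the hydroxymethyl member share the same azomethine imine on the left-hand side. In it, the methylene carbon C6 is double-bonded to N3, which carries a methyl group and a formal positive charge. N3 is also joined to N9, which carries a methoxycarbonyl group and a formal negative charge. The second molecule on the left-hand side of each reaction is a terminal alkyne, with a hydrogen on C1 and the varied group on C2.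

The right-hand side of each reaction is one uncharged molecule with a five-membered ring of two nitrogens and three carbons. Two new bonds appear on that side: C6-C2 forms and N9-C1 forms. C6-N3 drops to a single bond, and C2-C1, a triple bond on the left-hand side, is a double bond on the right-hand side. No bond is gone altogether; the two formal charges are.

The one group changed is the substituent on C2: trifluoromethyl in the trifluoromethyl member, hydroxymethyl in the hydroxymethyl member. On each side of both reactions, that group is bonded directly to C2, an atom whose bonds change.

Lower means more negative or less positive, and a lower member is named only where the two differ by more than 1.0 kcal/mol; the four reaction energies are electronic energies, computed at B3LYP-D3(BJ)/def2-SVP; the same structures, those optimised in the gas phase, are used in both media; for both members the reaction energy is taken between the separate, relaxed molecules of the two sides, right-hand side less left-hand side.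

Taken in the gas phase, the reaction energy is -77.0 kcal/mol in the trifluoromethyl member's case and -70.7 kcal/mol in the hydroxymethyl member's; the two differ by 6.3 kcal/mol, with the trifluoromethyl member the lower.

In a conductor-like polarizable continuum model of toluene, -74.1 kcal/mol is computed as the reaction energy of the trifluoromethyl member, -67.4 kcal/mol as that of the hydroxymethyl member; the trifluoromethyl member's reaction energy is the lower of the two, by 6.7 kcal/mol.

On paper, the hydroxymethyl member's reaction forwards and the trifluoromethyl member's backwards add up to an exchange, whose energy is the hydroxymethyl member's reaction energy less the trifluoromethyl member's.

Putting the conductor-like model of toluene in place of the gas phase shifts the trifluoromethyl member's reaction energy by +2.9 kcal/mol and the hydroxymethyl member's by +3.3 kcal/mol; the difference reads +6.3 kcal/mol in the gas phase and +6.7 kcal/mol in the conductor-like model of toluene and so changes by 0.4 kcal/mol.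

Within the class (263 counted pairs from 257 reactions), the median sizes are 3.1 kcal/mol for the shift of a reaction energy and 0.3 kcal/mol for the change of a difference; in eight pairs out of ten the change stays at 0.7 kcal/mol or less; a lower member is named in the gas phase in 197 pairs; in the conductor-like model of toluene that member stays lower in 191, gives way in none, and the call is too close in 6; the pairs counted for the class include this pair.

For a pair of the class that was not counted, no correction is applied: the difference in the gas phase is taken over in the conductor-like model of toluene, and eight times out of ten that misses by 0.7 kcal/mol or less; the lower member stays the lower in 191 of 197 pairs that can be ranked; a difference changes by 0.3 kcal/mol in the median, a reaction energy on its own shifts by 3.1 kcal/mol: at least twice as much; the accuracy of the continuum model is not what these counts test.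

In this pair the difference changes by 0.4 kcal/mol, within the rule's 0.7 kcal/mol; the ranking is the same both times: the trifluoromethyl member lies lower in the gas phase and in the conductor-like model of toluene.

How often such an estimate holds was counted on some computed cases of the class; for further cases it may hold less often.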